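In `C1C[C@@H:3]([N:6]=[N+:7]=[N-:4])[C:2](C2CC2)=[CH:9]C1>>C1C[CH:3]=[C:2](C2CC2)[C@@H:9]([N:4]=[N+:7]=[N-:6])C1`, a cyclopropyl group sits on C2 and an azide group sits on the neighbouring carbon C3. The ring has six carbons: C2 is doubly bonded to C9, which bears one hydrogen, C3 bears one hydrogen beside its azide group, and three methylene groups complete the ring between C3 and C9. The azide group is bound to C3 through N6, with N7 as its middle nitrogen and N4 at its free end. The step drawn here, read from left to right, is a [3,3]-sigmatropic shift of an allylic azide (Winstein rearrangement). The two sides of this step are mirror images of one molecule, which a drawing without stereo marks does not show: the step is degenerate. The bond N6-C3 breaks and the bond N4-C9 forms, joining the free end of the azide group to the alkene carbon that bore only hydrogen. C2-C9 drops to a single bond, and C3-C2 rises to a double bond. New in the product are the azide group on C9, bound through N4 with N6 at its free end, and the ring double bond between C2 and C3. Electronic energies in the gas phase, barriers from the reactant at its lowest located minimum; both levels on geometries from B3LYP-D3(BJ)/def2-SVP. At B3LYP-D3(BJ)/def2-SVP this step's barrier is 23.9 kcal/mol, at ωB97M-V/def2-TZVP 26.5 kcal/mol: a move by +2.6 kcal/mol. Eight of ten of the 141 steps of its class computed alike show a move between +1.5 kcal/mol and +3.1 kcal/mol, with a median of +2.3 kcal/mol: this step lies inside that span. Take the barrier at B3LYP-D3(BJ)/def2-SVP of a next step computed alike and add the median of its class; the barrier at ωB97M-V/def2-TZVP should lie within 0.8 kcal/mol of that: among the steps counted the allowance covered eight of ten or more. With nothing added this step's barriers at B3LYP-D3(BJ)/def2-SVP and at ωB97M-V/def2-TZVP lie 2.6 kcal/mol apart; the sum with the median is 26.2 kcal/mol, 0.3 kcal/mol the distance left: within the allowance. None of the 141 steps counted is this step.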